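`C[B:8](C)[C@H:2]1[CH:1]=[CH:9][CH:7]=[C:4]1c1cccc(C#N)c1`

Bonds to sort out: B8-C1 has to form and B8-C2 has to break, in this reaction: `C[B:8](C)[C@H:2]1[CH:1]=[CH:9][CH:7]=[C:4]1c1cccc(C#N)c1>>C[B:8](C)[C@@H:1]1[CH:2]=[C:4](c2cccc(C#N)c2)[CH:7]=[CH:9]1`. The step drawn here, read from left to right, is a [1,5]-sigmatropic shift of a boryl group around a cyclopentadiene ring.

One molecule on each side, so no partner to keep track of. The reactant's ring has five carbons: C2, C1, C9, C7 and C4. C2 is the one saturated ring carbon, and it bears a hydrogen and the boron atom B8. B8 has three carbon neighbours: C2 and two methyl carbons. Boron carries no fourth substituent as drawn. The ring double bonds are C1-C9 and C7-C4. C1, C9 and C7 each bear one hydrogen. C4 has no hydrogen; it bears the aryl group, a phenyl ring with a cyano group at its meta position. Note for later: C2 has two ring neighbours, C1 and C4, and the boron ends up on C1, the neighbour without the aryl group.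

The ring bonds change in the same step. C2-C4 rises to a double bond, and so does C9-C7. C1-C9 drops to a single bond, and so does C7-C4. Nothing in the aryl group or the cyano group is on the list of changing bonds, and neither are the methyl groups on boron.

New in the product: C1 is the saturated ring carbon, bearing its hydrogen and the dimethylboryl group, and C2 keeps one hydrogen as a doubly bonded ring carbon, lying between C1 and the aryl-bearing C4.

On geometries from B3LYP-D3(BJ)/def2-SVP throughout: electronic energies in the gas phase, with barriers from the reactant at its lowest located minimum. The barrier of this step: 5.3 kcal/mol at B3LYP-D3(BJ)/def2-SVP; 6.0 kcal/mol at B3LYP-D3(BJ)/def2-TZVP; the move, +0.7 kcal/mol. The class's own record, 44 steps computed alike: a median move of +0.7 kcal/mol, eight of ten from +0.3 kcal/mol to +0.8 kcal/mol: this step lies inside that span. In eight of ten or more of these steps the class's median, added to the barrier at B3LYP-D3(BJ)/def2-SVP, gave the barrier at B3LYP-D3(BJ)/def2-TZVP to within 0.4 kcal/mol: on a next step of the class computed alike allow for that much. For this step too the sum came within the allowance: 6.0 kcal/mol, 0.0 kcal/mol from its barrier at B3LYP-D3(BJ)/def2-TZVP; taken as it is, the barrier at B3LYP-D3(BJ)/def2-SVP misses that at B3LYP-D3(BJ)/def2-TZVP by 0.7 kcal/mol; this step is one of the 44 steps counted.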